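`CCOC(=O)[C:8](=[O:9])[CH2:5][Si:3](C)(C)C`

The bond to be made is Si3-O9 and the bond to be broken is Si3-C5, in `CCOC(=O)[C:8](=[O:9])[CH2:5][Si:3](C)(C)C>>CCOC(=O)[C:8]([O:9][Si:3](C)(C)C)=[CH2:5]`. As drawn, from left to right, this step is a 1,3-shift of a silyl group from carbon to oxygen.

The reactant is an ethyl ester whose carbonyl carbon is joined directly to a ketone carbon, C8. C8 has three neighbours: the double-bonded oxygen O9, the ester carbon and the methylene carbon C5. C5 carries two hydrogens and is bonded to C8 and to the silicon atom Si3. Si3 bears three methyl groups, and its fourth bond is the one to C5. O9 is bonded to C8 alone. The atoms run in a chain from Si3 through C5 and C8 to O9, with no bond between Si3 and O9 in the reactant. Neither molecule carries a formal charge, and no ring is drawn in either.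

The ester group, with its ethyl group, lies outside the list of changing bonds. The three methyl groups remain on Si3 and the two hydrogens remain on C5. The changes all lie within the chain of four labelled atoms. Si3-O9 forms and Si3-C5 breaks. C5-C8 rises to a double bond, and C8-O9 drops to a single bond.

The product is a silyl enol ether. O9 now bears the trimethylsilyl group and links it to C8, while C5 has become a methylene end, double-bonded to C8, which still carries the ester carbon.

Geometries from B3LYP-D3(BJ)/def2-SVP; on them electronic energies in the gas phase, barriers from the reactant at its lowest located minimum. The barrier of this step: 36.1 kcal/mol at B3LYP/def2-SVP; 37.5 kcal/mol at B3LYP-D3(BJ)/def2-SVP; the move, +1.4 kcal/mol. Its class, 83 steps computed alike, has a median of +1.0 kcal/mol for that change, with eight of ten from +0.1 kcal/mol to +1.7 kcal/mol: this step lies inside that span. For a next step of this class computed alike: add the class's median to the barrier at B3LYP/def2-SVP and allow for 0.9 kcal/mol: in eight of ten or more of these steps the sum lay that near the barrier at B3LYP-D3(BJ)/def2-SVP. On this step itself 36.1 kcal/mol with the median added gives 37.1 kcal/mol, 0.4 kcal/mol from the 37.5 kcal/mol at B3LYP-D3(BJ)/def2-SVP: within that allowance; without the median added the miss is 1.4 kcal/mol; this step is one of the 83 steps counted.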